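The bonds to be made in `C[C:9](C)=[S+:8][O-:3].COC(=O)OC[C:7]#[CH:5]>>COC(=O)OC[C:7]1=[CH:5][C:9](C)(C)[S:8][O:3]1` are C9-C5 and O3-C7. As drawn, from left to right, this step is a 1,3-dipolar cycloaddition of a sulfine (a thiocarbonyl oxide) to an alkyne. Partner A is `C[C:9](C)=[S+:8][O-:3]`, which bears O3, S8 and C9, and partner B is `[CH:5]#[C:7]COC(=O)OC`, which bears C5 and C7.

In the drawing, C9 carries two methyl groups and is double-bonded to S8, which bears the formal positive charge, while O3 bears the formal negative charge. C5 is the terminal alkyne carbon and carries a hydrogen. C7 carries a methylene group, and this links the alkyne to the methyl carbonate group. The drawing pairs C9 with C5 and O3 with C7. The product is a five-membered ring holding one sulfur, one oxygen and three carbons. C9-S8 drops to a single bond, and C5-C7 is drawn as a double bond in the product.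

Several things remain open. How long are the new bonds at the saddle point? Does charge pass from one partner to the other? What does it cost to bend each partner into shape, how high is the barrier, and where does the step end?

The optimised saddle point has C9-C5 at 2.14 Å and O3-C7 at 2.23 Å at the transition state. Against these lengths stand C9-C5 at 1.51 Å at the product end of the path and O3-C7 at 1.36 Å. The structure has a single imaginary frequency of 428i cm-1, and of the stretching of the two forming bonds in the imaginary mode, C9-C5 makes up 65%.

Lengths alone give no scale for the progress of a bond, and a second measure is useful. Here by bond order is meant the Wiberg bond order in the IAO basis, by charge the IAO charge. How far has each new bond come on that measure? C9-C5 has made 37% of its change in bond order at the transition state, and O3-C7 has made 24% of its change in bond order. On average the two forming bonds stand at 31% of their change in bond order, and the calculation assigns a synchronicity of 0.78 at the transition state. The saddle point is early, and the path runs in one stage. What of the bonds that were already in place? The saddle point has C9-S8 with a bond order of 1.27 at the transition state, C5-C7 with a bond order of 2.47 and S8-O3 with a bond order of 1.15.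

Has either partner handed charge to the other by this point? The calculation places a net charge of -0.01 e on partner A at the transition state and a net charge of 0.01 e on partner B at the transition state. At the oxygen end of partner A, the computed values are a charge of -0.81 e on O3 at the reactant end of the path and a charge of -0.73 e on O3 at the transition state. The carbon end of partner A has a charge of -0.18 e on C9 at the reactant end of the path and a charge of -0.08 e on C9 at the transition state.

Now the energies. The level is B3LYP-D3(BJ)/def2-SVP in the gas phase, the energies are given in electronic energy and a barrier is counted from the separated molecules, unless something else is named. How high does the saddle point lie? In the calculation, the barrier in electronic energy above the separated molecules in the gas phase, always with the saddle point and the minima on both sides as optimised at B3LYP-D3(BJ)/def2-SVP, comes to 11.1 kcal/mol at B3LYP-D3(BJ)/def2-SVP, 15.8 kcal/mol at M06-2X/6-311+G(d,p), 10.6 kcal/mol at PBE0-D3(BJ)/def2-SVP and 20.8 kcal/mol at ωB97M-V/def2-TZVP. What does the bending of each partner cost? The electronic distortion energy of partner B at B3LYP-D3(BJ)/def2-SVP in the gas phase, 8.9 kcal/mol, is smaller than that of partner A, 16.5 kcal/mol. The calculation sets beside these costs an electronic interaction energy of -14.2 kcal/mol between the two distorted partners at the transition state at B3LYP-D3(BJ)/def2-SVP in the gas phase.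

Where does the step end? The calculation arrives at a reaction energy of -62.4 kcal/mol in electronic energy between the separate, relaxed molecules of the two sides at B3LYP-D3(BJ)/def2-SVP in the gas phase. The def2-SVP basis is too small for the bonds of oxidised sulfur. On the same geometries the more reliable ωB97M-V/def2-TZVP gives this step a reaction energy of -50.8 kcal/mol.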